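Which bonds have to be made and broken in `CO[C:7](=[CH2:2])[CH-:5][N+:6](C)=[CH2:4]>>CO[C:7]1=[CH:5][N:6](C)[CH2:4][CH2:2]1`, and what is each molecule in this step?

The step drawn here, read from left to right, is a 1,5-electrocyclisation of a C-vinyl azomethine ylide.

Start with the bond that has to be made: C4-C2 forms, and it joins the two ends of the chain. That is the one new sigma bond in the drawing, and no atom leaves either molecule. Now look at the drawn double bonds. N6-C4 drops to a single bond. C7-C2 drops to a single bond as well. C5-C7 rises to a double bond.

The molecule on the left is an open chain, neutral overall, with a formal negative charge on C5 and a formal positive charge on N6. The molecule on the right is a five-membered ring with one nitrogen in it and one carbon-carbon double bond. It carries no formal charges.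

Next, the reacting atoms themselves. C4 and C2 are both methylene carbons, C5 carries one hydrogen, C7 carries a methoxy group, and N6 carries a methyl group.

Geometries, harmonic frequencies and energies are all computed at B3LYP-D3(BJ)/def2-SVP in the gas phase; both reaction energies are differences between the reactant and the product, each at its lowest located minimum, product side less reactant side; throughout this class one molecule becomes another. This step has an electronic reaction energy of -35.0 kcal/mol; with zero-point energy it stands at -32.8 kcal/mol: a correction of +2.2 kcal/mol. With the count of molecules unchanged no vibration is won from free motion or lost to it; each vibration holds zero-point energy even at absolute zero, and the correction comes from how stiff the vibrations are on either side. Over all 14,077 computed steps in which one molecule becomes another, whatever their class, none larger than 26 non-hydrogen atoms, the median correction is 0.0 kcal/mol, four in five from -0.9 kcal/mol to +1.8 kcal/mol; a step of an unknown class can go by its electronic reaction energy alone, give or take 1.8 kcal/mol. Narrowed to this class (124 counted steps) the median correction is +2.1 kcal/mol and four in five fall between +1.8 kcal/mol and +2.5 kcal/mol; the step told here stands inside that range. For a further step of the class: add 2.1 kcal/mol to its electronic reaction energy to obtain the one with zero-point energy; margin 0.4 kcal/mol (how far that range reaches from its median); a margin here is on the correction alone, not on the reaction energy's own accuracy. Here the rule by the count of molecules leaves -35.0 kcal/mol as it stands, and the calculation gives -32.8 kcal/mol: a gap of 2.2 kcal/mol, outside that rule's margin of 1.8 kcal/mol. The class's rule yields -35.0 kcal/mol plus 2.1 kcal/mol, that is -32.9 kcal/mol, and leaves 0.1 kcal/mol to the computed -32.8 kcal/mol: inside the class's margin of 0.4 kcal/mol; here the class's rule comes nearer.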